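`COC(=O)[C:5](C)=[N+:7]=[N-:1].Br[C:3]#[CH:4]>>COC(=O)[C@:5]1(C)[N:7]=[N:1][CH:4]=[C:3]1Br` is the methoxycarbonyl member; `CC(=O)[C:5](C)=[N+:7]=[N-:1].Br[C:3]#[CH:4]>>CC(=O)[C@:5]1(C)[N:7]=[N:1][CH:4]=[C:3]1Br` is the acetyl member. Taken from left to right as drawn, the one reaction is a 1,3-dipolar cycloaddition of a diazo compound to an alkyne and so is the other.

Same in both: the alkyne, with bromine on C3 and hydrogen on C4, and the methyl group on C5. On the left-hand side, each member has two separate molecules: that alkyne and a diazo compound whose chain runs C5, N7, N1, with a formal plus on N7 and a formal minus on N1. On the right-hand side, each member has one neutral molecule with a five-membered ring. Going round it: C5, N7, N1, C4, C3, and back to C5. The right-hand side has two new bonds that the left-hand side lacks, C5-C3 and N1-C4. C5-N7 drops to a single bond. C3-C4 is triple on the left-hand side and double on the right-hand side. No bond is gone outright. The one group that changes is the one on C5: the methoxycarbonyl member has a methoxycarbonyl group there, the acetyl member an acetyl group. In each member, the carbonyl carbon of that group is bonded straight to C5, on both sides of the reaction. That puts the group on an atom whose bonds change.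

Only the medium changes; the reaction energies stay electronic and at B3LYP-D3(BJ)/def2-SVP; a reaction energy is, for both members, the difference between the separate, relaxed molecules of the two sides, left-hand side subtracted from right-hand side; the four numbers rest on the structures optimised in the gas phase; which member has the lower, that is the more negative, reaction energy is said only for differences above 1.0 kcal/mol. In the gas phase the reaction energy of the methoxycarbonyl member is -51.3 kcal/mol and that of the acetyl member -51.1 kcal/mol; neither is named as the lower, since 0.2 kcal/mol is too close to call. The methoxycarbonyl member has a reaction energy of -51.8 kcal/mol in a conductor-like polarizable continuum model of acetonitrile, the acetyl member one of -50.6 kcal/mol: a difference of 1.2 kcal/mol, and the methoxycarbonyl member lies lower. On paper, the acetyl member's reaction forwards and the methoxycarbonyl member's backwards add up to an exchange, whose energy is the acetyl member's reaction energy less the methoxycarbonyl member's. The step from the gas phase to the conductor-like model of acetonitrile changes the reaction energy of the methoxycarbonyl member by -0.5 kcal/mol and that of the acetyl member by +0.5 kcal/mol; that takes the difference from +0.2 kcal/mol to +1.2 kcal/mol: a change of 1.0 kcal/mol. For this class the count runs over 329 pairs, which draw on 315 reactions: one reaction energy shifts by 1.0 kcal/mol and a pair's difference by 0.6 kcal/mol (median sizes); in eight pairs out of ten the difference changes by 1.6 kcal/mol at most; of 261 pairs with a lower member in the gas phase, that member is still the lower in the conductor-like model of acetonitrile in 227, the other one in none, and the call is too close in 34; this pair was itself counted. For one more pair from the class, take the difference in the conductor-like model of acetonitrile to be its value in the gas phase: within 1.6 kcal/mol of that value eight times out of ten; the lower member stays the lower in 227 of 261 pairs that can be ranked; the 0.6 kcal/mol of a difference compares with 1.0 kcal/mol for a reaction energy on its own: larger, though not double; the 1.6 kcal/mol reflects how the differences scatter, not how accurate the continuum model is. This pair: a change of 1.0 kcal/mol in the difference, within the 1.6 kcal/mol that covers eight pairs in ten; no ranking can be given in the gas phase; in the conductor-like model of acetonitrile the methoxycarbonyl member is the lower.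

How often such an estimate holds was counted on some computed cases of the class; for further cases it may hold less often.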